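What can be read off the drawing before any calculation? Here is the bromo reaction: `Br[C:4]([CH:8]=[CH2:3])=[CH2:1].FC(F)[CH:7]=[O:5]>>FC(F)[C@@H:7]1[CH2:3][CH:8]=[C:4](Br)[CH2:1][O:5]1`. Two bonds form, C3-C7 and C1-O5, and a six-membered ring closes. The bromine sits on C4, an atom that forms neither new bond but stands next to C1, which does. The difluoromethyl group sits on C7, another atom that gains a bond, and it is common to both reactions. The second member replaces bromine with a propyl group at that same position: `C=CC(=C)CCC`. Nothing else differs.

What would one have said from these structures alone? The forecaster reasoned that C4 would lie at the centre of an allylic fragment turning positive. It reasoned that the effect of the group would be mainly electronic. A propyl group should donate mildly and should raise the diene's occupied frontier orbital. Bromine should withdraw through induction, and its lone pairs should compensate only in part. The forecaster expected the propyl member to have the lower barrier, and it guessed a size for the gap.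

The setting, unless another is named: electronic energy, ωB97M-V/def2-TZVP//B3LYP-D3(BJ)/def2-SVP, the gas phase, with a barrier measured from the separated molecules. On the order of the two barriers, the blind forecast that the propyl member would have the lower barrier holds: the barrier in electronic energy above the separated molecules at ωB97M-V/def2-TZVP//B3LYP-D3(BJ)/def2-SVP in the gas phase for the bromo member, 20.8 kcal/mol, is higher than that for the propyl member, 18.5 kcal/mol. The blind forecast of 2.0 kcal/mol for the gap by which the propyl member would lie below the other, both barriers taken in electronic energy above the separated molecules at ωB97M-V/def2-TZVP//B3LYP-D3(BJ)/def2-SVP in the gas phase, came out 0.3 kcal/mol too small, which counts as a hit.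

One plain difference now has to be pinned down. From the bromo member to the propyl member, the barrier in electronic energy above the separated molecules at ωB97M-V/def2-TZVP//B3LYP-D3(BJ)/def2-SVP in the gas phase of the propyl member lies 2.3 kcal/mol below that of the bromo member.

What do the two saddle points look like? The carbon bearing the varied group, C4, is bonded to C1. The bonds to ask about are C1-O5 and then C3-C7. Before any talk of progress, one term needs fixing: by bond order is meant the Wiberg bond order in the IAO basis, at B3LYP-D3(BJ)/def2-SVP. The bromo member shows C3-C7 at 2.03 Å and C1-O5 at 2.08 Å at the transition state of the bromo member, and the propyl member shows C3-C7 at 2.01 Å and C1-O5 at 2.13 Å at the transition state of the propyl member. Looking at the carbon-oxygen bond that forms, C1-O5 at the transition state of the propyl member, 2.13 Å, is longer than that bond at the transition state of the bromo member, 2.08 Å. What of the carbon-carbon bond, and of the progress of both bonds? The two members are about the same in the C3-C7 distance, the share of its change in bond order that C3-C7 has made and the share of its change in bond order that C1-O5 has made, all at the transition state. Can the two bonds be ranked within one member? For the propyl member, at the transition state of the propyl member, C3-C7 is further along than C1-O5.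

Where on the path do these saddle points stand? The transition state is early in both members. And where does the step end? The reaction energy in electronic energy between the separate, relaxed molecules of the two sides at ωB97M-V/def2-TZVP//B3LYP-D3(BJ)/def2-SVP in the gas phase for the bromo member, -34.6 kcal/mol, and that for the propyl member, -35.3 kcal/mol, are about the same.

One check remains: what do the barriers look like with the functional used for the geometries? The barrier in electronic energy above the separated molecules at B3LYP-D3(BJ)/def2-SVP in the gas phase for the propyl member, 11.2 kcal/mol, is lower than that for the bromo member, 14.8 kcal/mol.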